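In `C[C:6](=O)[O:4][C@H:5](C)[O:8]O` the carbon C5 carries a hydrogen, a methyl group and two oxygen atoms. One of them, O4, links C5 to the acetyl carbon C6, which also bears a methyl group and a carbonyl oxygen. The other, O8, belongs to a hydroperoxy group and holds the hydroxyl oxygen of that group. The products are `C[CH:5]=[O:4]` and `C[C:6](=O)[O:8]O`, so the acetyl group has changed its oxygen partner. One bond, C6-O8, forms. Two bonds break: C6-O4 is lost and C5-O8 is lost. C5-O4, drawn single in the reactant, rises to a double bond and becomes the carbonyl group of the aldehyde. At the saddle point the reacting atoms C5, O4, C6 and O8 form a ring of four atoms. The saddle point and the minima on both sides of it were optimised at B3LYP-D3(BJ)/def2-SVP, and every other level enters as a single point on those structures. How high is the barrier of such an acyl shift, and how does the number depend on the level that is named with it? A convention is needed before any energy: barriers are counted from the minimum at the reactant end of the path; unless something else is named they are given in electronic energy, in the gas phase, at B3LYP-D3(BJ)/def2-SVP. For the climb from the reactant minimum to the saddle point the calculation finds a barrier of 50.9 kcal/mol in electronic energy above the minimum at the reactant end of the path at B3LYP-D3(BJ)/def2-SVP in the gas phase. The products end of the path lies at a reaction energy of 9.6 kcal/mol in electronic energy between the minima at the two ends of the path at B3LYP-D3(BJ)/def2-SVP in the gas phase. What does the dispersion term contribute? With the term left out, the same structures show a barrier of 51.8 kcal/mol in electronic energy above the minimum at the reactant end of the path at B3LYP/def2-SVP//B3LYP-D3(BJ)/def2-SVP in the gas phase, and at B3LYP-D3(BJ)/def2-SVP, in electronic energy, the D3(BJ) dispersion term moves the barrier, counted from the minimum at the reactant end of the path, by 0.9 kcal/mol, which counts as about the same. The reaction energy then comes out as a reaction energy of 9.4 kcal/mol in electronic energy between the minima at the two ends of the path at B3LYP/def2-SVP//B3LYP-D3(BJ)/def2-SVP in the gas phase. What does the remaining level, with its own basis set, give for these structures? Its answer is a barrier of 51.7 kcal/mol in electronic energy above the minimum at the reactant end of the path at ωB97M-V/def2-TZVP//B3LYP-D3(BJ)/def2-SVP in the gas phase, beside a reaction energy of 9.2 kcal/mol in electronic energy between the minima at the two ends of the path at ωB97M-V/def2-TZVP//B3LYP-D3(BJ)/def2-SVP in the gas phase. As for the shift, set against B3LYP-D3(BJ)/def2-SVP, ωB97M-V/def2-TZVP//B3LYP-D3(BJ)/def2-SVP moves the barrier, counted from the minimum at the reactant end of the path, by 0.8 kcal/mol, which counts as about the same, both in electronic energy in the gas phase.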